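The bonds to be made and broken can be read from the drawn reaction `c1n[cH:5][n:9][n:3][cH:7]1.CCO[C:6]#[CH:4]>>CCO[c:6]1[cH:5]nc[cH:7][cH:4]1.[N:3]#[N:9]`: C7-C4 and C5-C6 are new on the product side, and C7-N3 and N9-C5 are gone. As drawn, from left to right, this step is a Diels-Alder reaction of a triazine or pyridazine with an alkyne in which dinitrogen leaves in the same kinetic step. From the saddle point the path followed at this level leads down to the aromatic ring and dinitrogen and passes the bicyclic adduct's geometry without stopping at a minimum. The left side holds two molecules. One is the triazine `c1n[cH:5][n:9][n:3][cH:7]1`, a six-membered ring of three nitrogen and three carbon atoms, in which N3 and N9 are neighbours. C7, bonded to N3, carries one hydrogen and has the unlabelled ring carbon as its other ring neighbour. C5, bonded to N9, carries one hydrogen and has the unlabelled ring nitrogen as its other ring neighbour. The other molecule is the alkyne `CCO[C:6]#[CH:4]`, in which C6 and C4 share a triple bond; C6 carries the oxygen of an ethoxy group, and C4 carries one hydrogen. The right side also holds two molecules. One is the ethoxypyridine `CCO[c:6]1[cH:5]nc[cH:7][cH:4]1`, a six-membered ring of one nitrogen and five carbon atoms. Its ring runs from C6 through C4, C7, the unlabelled carbon and the unlabelled nitrogen to C5, which closes back onto C6, and the ethoxy group stands on C6. The other is dinitrogen `[N:3]#[N:9]`, in which N3 and N9 share a triple bond. The geometries come from B3LYP-D3(BJ)/def2-SVP and stay the same at both levels; by reaction energy is meant the difference between the separate, relaxed molecules of the two sides; the comparison is of electronic energies in the gas phase. At B3LYP/def2-SVP this step's reaction energy is -105.3 kcal/mol; at B3LYP-D3(BJ)/def2-SVP it is -107.3 kcal/mol: the reaction energy shifts by -2.0 kcal/mol. Among the 156 steps counted for this class, the shift has its median at -3.9 kcal/mol; -5.6 kcal/mol to -2.8 kcal/mol holds eight of ten; this step, one of those counted, lies over that span. For a further step of this class, take 3.9 kcal/mol off the value at B3LYP/def2-SVP, and the result estimates that step's reaction energy at B3LYP-D3(BJ)/def2-SVP, allowing 1.7 kcal/mol, as far as that span reaches from the median; what the margin covers is the shift's spread among the counted steps, not the error of either level. On this step: -105.3 kcal/mol less 3.9 kcal/mol gives -109.2 kcal/mol; the value computed at B3LYP-D3(BJ)/def2-SVP is -107.3 kcal/mol; the two values lie 1.9 kcal/mol apart, outside the margin.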